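`O=[CH:3][C:4]#[C:7][CH3:6]`

Let us start by tracing a ring with a finger. Go from H3 to C3, on to C4, to C7, to C6, out to H6, and close the loop from H6 to H3: six atoms, and every bond that changes in this reaction lies on that loop. The molecule is `O=[CH:3][C:4]#[C:7][CH3:6]`. You see an aldehyde carbon, C3, which carries H3 and the oxygen. You see a triple bond between C4 and C7. And you see a methyl carbon, C6, one of whose hydrogens is H6.

What comes out? The products are `O=[C:3]=[C:4]=[C:7]=[CH2:6]` and `[H][H]`. Read the changes off the two drawings. H6-H3 forms. C6-H6 breaks, and C3-H3 breaks. In the carbon chain, C6-C7 rises to a double bond, C7-C4 drops from a triple to a double bond, and C4-C3 rises to a double bond. The result is a chain of four carbons and one oxygen in which every link is drawn double, plus a molecule of hydrogen.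

That leaves you with questions which the drawings cannot settle. Do the two bonds from carbon to hydrogen give way one by one or as a pair? Where on the path does the transition state lie? And how high is the barrier?

Two conventions are needed for the walk along the path. On the bonds, the bond orders are of Wiberg's kind, in the IAO basis and the charges are IAO charges. On the energies, energies are given in electronic energy at B3LYP-D3(BJ)/def2-SVP in the gas phase, unless something else is named, and a barrier is counted from the minimum at the reactant end of the path.

Now take up position near the reactant end and look at three things: the gap between the two hydrogens, and the two bonds that hold them to their carbons. The calculation gives the following: 4% into the stretch of the path in which the bonds change, the electronic energy at B3LYP-D3(BJ)/def2-SVP in the gas phase stands at 41.7 kcal/mol above the minimum at the reactant end of the path; H6-H3 is 1.66 Å long (bond order 0.04), C6-H6 is 1.13 Å long (0.86), C3-H3 is 1.14 Å long (0.85).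

What do you look at next? The same three distances, and the three bond orders with them, this time at the top of the profile. Keep an eye on the pair of hydrogens and on the two carbons that they are attached to. According to the calculation, 41% into that stretch the energy stands at 67.7 kcal/mol; H6-H3 is 0.97 Å long (bond order 0.52), C6-H6 is 1.57 Å long (0.36), C3-H3 is 1.55 Å long (0.36).

Is that point the transition state? Yes: the transition state lies at 41% of the stretch of the path in which the bonds change.

Now for the question about the two breaking bonds. Put their lengths and bond orders at the two points side by side and see for yourself. The calculation's answer is that along the path C6-H6 and C3-H3 change together.

Does the path hold any stop on the way? By the calculation, the path has a single stage.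

That leaves the height. For this loss of hydrogen the calculation gives a barrier of 67.7 kcal/mol in electronic energy above the minimum at the reactant end of the path at B3LYP-D3(BJ)/def2-SVP in the gas phase. On the same geometries, a second calculation gives a barrier of 74.6 kcal/mol in electronic energy above the minimum at the reactant end of the path at ωB97M-V/def2-TZVP//B3LYP-D3(BJ)/def2-SVP in the gas phase.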